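`FC(F)(F)[C:9]#[N+:6][O-:3].C/[CH:4]=[N:2]/C`

Question: how far have the forming bonds come at the saddle point of the step between the two molecules below, and where does that place this step among its like?

A trifluoromethyl group sits on C9 of `FC(F)(F)[C:9]#[N+:6][O-:3]`, and the only other atom bonded to C9 is N6. N6 stands between C9 and O3, with a formal positive charge on N6 and a formal negative charge on O3. In `C/[CH:4]=[N:2]/C`, C4 bears a methyl group and one hydrogen, N2 bears a methyl group, and a double bond joins C4 and N2. The step as drawn is `FC(F)(F)[C:9]#[N+:6][O-:3].C/[CH:4]=[N:2]/C>>C[C@@H:4]1[O:3][N:6]=[C:9](C(F)(F)F)[N:2]1C`. The step drawn here, read from left to right, is a 1,3-dipolar cycloaddition of a nitrile oxide to an imine.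

C9-N2 forms between the carbon that bears the trifluoromethyl group and the nitrogen that bears a methyl group. O3-C4 forms between the negatively charged oxygen and the carbon that bears a methyl group and the hydrogen. These are the two new bonds of the step. C9-N6 drops to a double bond, and N2-C4 drops to a single bond.

The product, `C[C@@H:4]1[O:3][N:6]=[C:9](C(F)(F)F)[N:2]1C`, is drawn free of formal charges. Going round its ring, C4 is joined to O3, O3 to N6, N6 to C9 by the double bond, C9 to N2, and N2 back to C4. Every group stays on its atom: the trifluoromethyl group on C9, the methyl group on N2, and the methyl group and the hydrogen on C4. C9 goes from two neighbours to three, N2 from two to three, C4 from three to four and O3 from one to two, while N6 keeps its two. C4 is a stereocentre in the product as drawn, with methyl, hydrogen, O3 and N2 as its four substituents.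

At the saddle point the reacting atoms form a ring of five atoms: C9, N2, C4, O3 and N6.

A bond's progress is the share made of its change in Wiberg bond order from end to end of the path; the energies, electronic, in the gas phase, at B3LYP-D3(BJ)/def2-SVP, count from the complex of the two partners. This step's barrier is 10.1 kcal/mol and its reaction energy -37.6 kcal/mol. The saddle point in numbers: C9-N2 1.93 Å (bond order 0.37) and O3-C4 3.12 Å (bond order 0.06).

The 35 steps of its class, computed alike, have a median of 24% for how far the two forming bonds have come at the saddle point, and eight of ten lie between 20% and 27%; here it is 20% on the mean: this step lies at the lower edge of that span, within a point of its end. Halved at the median of their reaction energies, -33.2 kcal/mol, these steps show a median of 23% at the saddle points of the more downhill half and of 25% in the other half: in this class the bonds have come less far at the saddle points of the more downhill steps; this step is of the more downhill half. Its class beside two others computed alike, in the order of their median reaction energies; each gives that median and the median of how far the bonds have come at the saddle points: 104 steps of the kind a 1,5-electrocyclisation of an N-vinyl nitrile imine: -39.9 kcal/mol, 26%; this step's own class, 35 steps: -33.2 kcal/mol, 24%; 50 steps of the kind a 1,2-shift of silicon from carbon to oxygen in an acylsilane: +32.5 kcal/mol, 56%. On a next step of this step's class allow for 4 points to either side of the class's median: eight of ten or more of its steps lie within that; less far the more downhill that next step is. With the geometries unchanged, a better level, ωB97M-V/def2-TZVP, gives this step a reaction energy of -45.6 kcal/mol. At ωB97M-V/def2-TZVP the median reaction energy for this step's class would be about -41 kcal/mol in place of -33.2 kcal/mol. At ωB97M-V/def2-TZVP the median reaction energy for the 1,5-electrocyclisation of an N-vinyl nitrile imine would be about -51 kcal/mol in place of -39.9 kcal/mol.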